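Student: What has to happen, bond by bond, for `C[CH2:7][C:6](O)([OH:2])NC[C:4](=O)[OH:8]` to give `CCC(=O)CNC(=O)O` and water, and what does it cost?

Tutor: List the bonds before anything else. Two new bonds are needed: C7-C4 forms and O8-H2 forms. Three bonds of the reactant go: C6-C7 breaks, O2-H2 breaks and C4-O8 breaks. With the labels in place the step is `C[CH2:7][C:6](O)(NC[C:4](=O)[OH:8])[OH:2]>>C[CH2:7][C:4](=O)CN[C:6](O)=[O:2].[OH2:8]`.

Now look at what sits on these atoms. C7 is the methylene carbon of the ethyl group. In the reactant it is bonded to C6, a carbon that also carries two hydroxyl groups and the nitrogen. One of those hydroxyl groups is O2 with H2. C4 is the carbon of the acid group beyond the nitrogen and one further methylene group, and O8 is the hydroxyl oxygen of that acid. In the product the ethyl group stands on C4, which is now a ketone carbon, and C6 has a double bond to O2. H2 and O8 leave as water. The atoms C7, C6, O2, H2, O8 and C4 close a ring of six at the saddle point.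

How long are the five changing contacts there? The calculation gives C7-C4 at 2.19 Å and O8-H2 at 1.50 Å and C6-C7 at 2.38 Å and O2-H2 at 1.02 Å and C4-O8 at 1.47 Å at the transition state.

How far has each bond come? A word on the measures: the charges are IAO charges and the bond orders are of Wiberg's kind, in the IAO basis, at B3LYP-D3(BJ)/def2-SVP on the data set's geometries. For the two bonds of the ethyl carbon, C6-C7 stands at 71% of its change in bond order at the transition state, and C7-C4 stands at 40% of its change in bond order. For the hydrogen between its two oxygens, O2-H2 stands at 21% of its change in bond order, and O8-H2 stands at 20% of its change in bond order. On that pair the calculation finds that O2-H2 and O8-H2 are about equally far along at the transition state. For the bond of the departing hydroxyl group, C4-O8 stands at 23% of its change in bond order at the transition state. Setting carbon against hydrogen: at the transition state, O2-H2 is less advanced than C6-C7, and at the transition state, C7-C4 is further along than O8-H2.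

What does C7 look like between its two carbon neighbours? The calculation gives a charge of -0.46 e on C7 at the transition state, with a charge of 0.57 e on C6 and a charge of 0.44 e on C4.

Which side does the saddle point look like? Over all five bonds, on average the several forming and breaking bonds stand at 35% of their change in bond order, and this is an early transition state.

Only now the energies, and the convention comes with them: barriers are counted from the reactant as the data set optimised it on its own; unless something else is named they are given in electronic energy, in the gas phase, at B3LYP-D3/TZVP. Bond orders and charges are ours, at B3LYP-D3(BJ)/def2-SVP on the geometries of the RGD1 data set; the energies are that set's own, at B3LYP-D3/TZVP; the set assigned the saddle point to this reaction with a trained classifier, and it reports no path followed from it at a DFT level. How high is the climb? The calculation gives a 72.7 kcal/mol barrier in electronic energy at B3LYP-D3/TZVP in the gas phase (above the reactant as the data set optimised it on its own). How do the two sides compare? The calculation gives a reaction energy of -2.4 kcal/mol in electronic energy at B3LYP-D3/TZVP in the gas phase (between the molecules of the two sides, each as the data set optimised it on its own). For the way back, from the keto product and water, it gives a 75.1 kcal/mol reverse barrier in electronic energy at B3LYP-D3/TZVP in the gas phase (above the separate products, each as the data set optimised it on its own).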